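The substituents sit right at the reacting atoms, and the drawing shows them all: `COC(=O)[N-:5][N+:7](C)=[CH2:6].C[C:4](CO)=[CH2:2]>>COC(=O)[N:5]1[N:7](C)[CH2:6][C@:4](C)(CO)[CH2:2]1`. In the left-hand molecule, N5 carries a methoxycarbonyl group and a formal negative charge, and its neighbour N7 carries a methyl group, a formal positive charge and a double bond to the methylene carbon C6. In the alkene, C4 carries a methyl group and a hydroxymethyl group, and the other alkene carbon, C2, is a bare methylene end. Two bonds form, C6-C4 and N5-C2, and C6-N7 and C4-C2 each drop to a single bond. N5, N7, C6, C4 and C2 then make up the five-membered ring of the product, in which C4 is a stereocentre bearing its methyl and hydroxymethyl groups. The step drawn here, read from left to right, is a 1,3-dipolar cycloaddition of an azomethine imine to an alkene.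

The saddle point of this step has the exo shape. It and the minima on both sides were optimised at B3LYP-D3(BJ)/def2-SVP, and every other level met below is a single point on those geometries. What does a change of level do to the barrier of this one saddle point? Which way does each shift go, and by how much? What barrier stands at each level, and what reaction energy?

Here the level is B3LYP-D3(BJ)/def2-SVP in the gas phase, energies are told in electronic energy and a barrier is measured from the separated molecules, save where something else is named. The first change keeps the basis set: going from B3LYP-D3(BJ)/def2-SVP to B3LYP/def2-SVP//B3LYP-D3(BJ)/def2-SVP, in electronic energy in the gas phase, raises the barrier, counted from the separated molecules, by 9.6 kcal/mol. A change of basis set alone comes next: going from B3LYP-D3(BJ)/def2-SVP to B3LYP-D3(BJ)/def2-TZVP//B3LYP-D3(BJ)/def2-SVP, in electronic energy in the gas phase, raises the barrier, counted from the separated molecules, by 6.4 kcal/mol. Two further levels differ in both functional and basis set. For the first of these, going from B3LYP-D3(BJ)/def2-SVP to M06-2X/6-311+G(d,p)//B3LYP-D3(BJ)/def2-SVP, in electronic energy in the gas phase, raises the barrier, counted from the separated molecules, by 5.5 kcal/mol. For the second, going from B3LYP-D3(BJ)/def2-SVP to M06-2X/6-31G(d)//B3LYP-D3(BJ)/def2-SVP, in electronic energy in the gas phase, raises the barrier, counted from the separated molecules, by 3.5 kcal/mol.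

Now the barriers themselves, in the same order of levels. One set of structures, the saddle point and the minima on both sides as optimised at B3LYP-D3(BJ)/def2-SVP, gives a barrier in electronic energy above the separated molecules in the gas phase of 2.3 kcal/mol at B3LYP-D3(BJ)/def2-SVP, 11.9 kcal/mol at B3LYP/def2-SVP, 3.4 kcal/mol at B3LYP-D3(BJ)/6-31G(d), 8.7 kcal/mol at B3LYP-D3(BJ)/def2-TZVP, 7.8 kcal/mol at M06-2X/6-311+G(d,p) and 5.8 kcal/mol at M06-2X/6-31G(d).

The reaction energy remains, taken level by level in that order. The calculation assigns the step a -53.0 kcal/mol reaction energy at B3LYP-D3(BJ)/def2-SVP in the gas phase, in electronic energy, between the separate, relaxed molecules of the two sides. Next comes a -43.0 kcal/mol reaction energy at B3LYP/def2-SVP//B3LYP-D3(BJ)/def2-SVP in the gas phase, in electronic energy, between the separate, relaxed molecules of the two sides. The following entry is a -52.1 kcal/mol reaction energy at B3LYP-D3(BJ)/6-31G(d)//B3LYP-D3(BJ)/def2-SVP in the gas phase, in electronic energy, between the separate, relaxed molecules of the two sides. Then stands a -42.5 kcal/mol reaction energy at B3LYP-D3(BJ)/def2-TZVP//B3LYP-D3(BJ)/def2-SVP in the gas phase, in electronic energy, between the separate, relaxed molecules of the two sides. The two remaining levels give a -54.4 kcal/mol reaction energy at M06-2X/6-311+G(d,p)//B3LYP-D3(BJ)/def2-SVP in the gas phase, in electronic energy, between the separate, relaxed molecules of the two sides and a -59.6 kcal/mol reaction energy at M06-2X/6-31G(d)//B3LYP-D3(BJ)/def2-SVP in the gas phase, in electronic energy, between the separate, relaxed molecules of the two sides.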